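`NN[C:2](=O)[C:7](=[O:3])[CH2:4]N`

Start with the neighbours of the reacting atoms. C7 is a ketone carbon, double-bonded to O3, and it stands between two carbons, C2 and C4. C2 is a carbonyl carbon as well, carrying its own oxygen and the hydrazide nitrogen. C4 is a methylene carbon carrying a primary amino group. Drawn out, the step is `NN[C:2](=O)[C:7](=[O:3])[CH2:4]N>>[O+:3]#[C-:7].NN[C:2](=O)[CH2:4]N`. A class here gathers steps in which the same bonds change; in this step a carbon-carbon bond forms, two carbon-carbon bonds break and a carbon-oxygen double bond becomes a triple bond; its fellow members are steps that start from one molecule, from two public data sets, recomputed here. In the steps of one class the same bonds change and the same ones share an atom; the members have at most 10 non-hydrogen atoms.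

The reactant is an open chain with three carbons in a row, C4, C7 and C2, an amino group at the C4 end and a hydrazine unit on C2 at the other end. Its two carbonyl groups sit on adjacent carbons, C7 and C2. One molecule gives two here. C4-C7 breaks and C2-C7 breaks, which leaves C7 bonded to O3 alone. C7-O3 is drawn as a double bond in the reactant and as a triple bond in carbon monoxide, where O3 bears a formal positive charge and C7 a formal negative charge. C4-C2 forms, and it is the new bond of the second product, the amino hydrazide: C2 now bears C4 directly, with its carbonyl oxygen and hydrazine unit on it. At the saddle point C2, C4 and C7 form a three-membered ring, and O3 lies outside that ring.

Measured from the minimum at the reactant end of the path, the two barriers share one level, B3LYP-D3(BJ)/def2-SVP, which also gave geometries and harmonic frequencies; the gas counts as ideal, 1 atm, 298.15 K; in this class one molecule passes through the saddle point. From electronic to Gibbs free energy a barrier adds three changes: zero-point energy, thermal enthalpy, and entropy times minus the temperature. The electronic barrier of this step, 63.7 kcal/mol, becomes 61.5 kcal/mol in free energy: the correction amounts to -2.2 kcal/mol. 36 steps of the class are counted: their median correction is -3.1 kcal/mol, and four of five run from -4.4 kcal/mol to -2.2 kcal/mol; this step's correction lies at the upper end of that range. To estimate a further step of this class, take 3.1 kcal/mol off its electronic barrier and expect to be within 1.3 kcal/mol, as for at least four in five counted steps. Tried on this step: 63.7 kcal/mol with 3.1 kcal/mol taken off comes to 60.6 kcal/mol; the calculation gives 61.5 kcal/mol: 0.9 kcal/mol off, inside the margin.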